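How high is the barrier when the fluorinated ring turns in this molecule? Take the drawing first: `c1[n:1][c:7]([c:6]([nH]1)-[c:3]1cc(c(cc1)OC)O)-[c:5]1[c:8]([F:4])ccc[cH:9]1`. The moving part is C7-C5, and the fluorinated ring hangs on C7 of the imidazole. No bond forms or breaks: this is the passage of two joined aromatic rings through a common plane. Of the four atoms beside the axis, C8 bears a fluorine, C9 bears a hydrogen, C6 bears an aryl ring and N1 is bare. That second ring, joined through C3, carries a methoxy group and a hydroxy group side by side. OrbMol v2 (a neural network potential) produced both energies and geometries.

The forecaster pictured the flat form and saw F4 pointing at the lone pair of N1, two electron-rich centres with no hydrogen to soften their repulsion. The forecaster noted that the hydrogen on the ring nitrogen sat on the far side of C6 and offered no help. At the other edge H9 pushed toward the aryl ring on C6, but the forecaster reasoned that this ring could swing roughly perpendicular and let H9 point at its face, which relieved most of the contact. The forecaster also counted on the exterior angles of the five-membered ring to splay the substituents apart, making the flat form cheaper than in a six-membered biaryl. The barrier, in this thinking, came mainly from electrostatic repulsion between fluorine and nitrogen plus a moderate contact between hydrogen and aryl, with regained overlap in the flat form paying back part of the cost, and the forecaster settled on a modest figure. For the start, the forecaster judged that the fluorine and the neighbouring aryl group together held the ring clearly twisted, while the open geometry of the five-membered ring and the conjugation kept it from reaching perpendicular.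

Here is what the calculation found. The measure is gas-phase electronic energy, from the first minimum, save where noted. On that scale the turn costs a 4.3 kcal/mol barrier in electronic energy. One initial conformer stands behind the barrier. Beside that figure stands 4.9 kcal/mol as the free energy of activation at 298 K (low modes treated after Grimme). The end lies at 0.3 kcal/mol in electronic energy against the start, which counts as level, and in free energy at 298 K the end lies at 0.4 kcal/mol against the start. The potential was built to copy ωB97M-V with def2-TZVPD.

Now follow the atoms through the turn. At the transition state C6 faces C9 and N1 faces C8, and the torsion angle C6-C7-C5-C8 is -179° in the transition structure. The twist of one ring against the other reads 1° at the saddle point, against about 50° before the turn and about 50° after the turn. At the transition state, where C6 meets C9, C3···H9 is down to 2.39 Å, and where N1 passes C8, N1···F4 closes to 2.67 Å in the transition state. C3-C6 turns as well on the way. C7-C5 goes from 1.47 Å through 1.48 Å at the saddle to 1.47 Å. The passage with C6 facing C8 was not computed.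

Last, hold the forecast against these results. The guess for the barrier in electronic energy, 5.0 kcal/mol, proved 0.7 kcal/mol too high. The guess of 50° for the twist at the start met the computed value.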